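Look with me at the two partners. In `C=C/[CH:9]=[N+:1](/C)[O-:2]` the carbon C9 carries one hydrogen and a vinyl group, and it is doubly bonded to N1. N1 holds a methyl group and O2; as drawn, N1 has the formal positive charge and O2 the formal negative charge. In `O=C/[CH:5]=[CH:8]/C(F)(F)F` you see a carbon-carbon double bond between C5 and C8. C5 carries the formyl group, C8 carries the trifluoromethyl group, and each of the two has one hydrogen. Here is the whole step as drawn: `C=C/[CH:9]=[N+:1](/C)[O-:2].O=C/[CH:5]=[CH:8]/C(F)(F)F>>C=C[C@H:9]1[N:1](C)[O:2][C@@H:8](C(F)(F)F)[C@@H:5]1C=O`.

The step drawn here, read from left to right, is a 1,3-dipolar cycloaddition of a nitrone to an alkene.

Now read the product. Two bonds form: C9-C5 and O2-C8. The vinyl group stays on C9 and the methyl group stays on N1, while the formyl group and the trifluoromethyl group stay on C5 and C8. C9-N1 drops to a single bond, and so does C5-C8. The product holds a five-membered ring. Going round it you meet C9, N1, O2, C8 and C5, and then C9 again. The calculated transition state has the endo shape, with the formyl group as the reference group, and it is s-cis.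

You can read all of that from the drawing. What the drawing leaves open is the course of the step: where on the path the energy peaks, how high that peak stands, and in what sequence the two new bonds grow.

Two conventions for the walk along the path: here the level is B3LYP-D3(BJ)/def2-SVP in the gas phase, energies are told in electronic energy and a barrier is measured from the complex of the two partners, save where something else is named. Bond orders are Wiberg bond orders in the IAO basis.

Look at C9-C5 and O2-C8 on the calculated path: 23% into the stretch of the path in which the bonds change, the electronic energy at B3LYP-D3(BJ)/def2-SVP in the gas phase stands at 5.7 kcal/mol above the complex of the two partners; C9-C5 is 2.68 Å long (bond order 0.09), O2-C8 is 2.08 Å long (0.24).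

Where does the transition state lie? 53% of the stretch of the path in which the bonds change lies before the transition state. Early or late is judged here by the bond orders: on average the two forming bonds have come 44% of their way at the transition state (early under 40%, late over 60%), which makes it central; the place on the way, in per cent of the stretch, is a second measure.

How high does it stand? The calculation gives an 11.5 kcal/mol barrier at B3LYP-D3(BJ)/def2-SVP in the gas phase, in electronic energy, above the complex of the two partners. Beside it the computed path has an 11.3 kcal/mol barrier at ωB97M-V/def2-TZVP//B3LYP-D3(BJ)/def2-SVP in the gas phase, in electronic energy, above the complex of the two partners.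

And the two new bonds, do they change together or one after the other? Along the path C9-C5 lags behind O2-C8. The path has a single stage.

Now look at C9-C5 and O2-C8 once more: 75% into the stretch of the path in which the bonds change, the electronic energy at B3LYP-D3(BJ)/def2-SVP in the gas phase stands at 7.1 kcal/mol above the complex of the two partners; C9-C5 is 2.07 Å long (bond order 0.55), O2-C8 is 1.53 Å long (0.83). At 75% of that stretch the path is not yet at its end: the energy there lies 18.0 kcal/mol above the minimum at the product end of the path. The calculated step has a reaction energy of -10.9 kcal/mol at B3LYP-D3(BJ)/def2-SVP in the gas phase, in electronic energy, between the minima at the two ends of the path. For steps much like this one the more reliable ωB97M-V/def2-TZVP puts the reaction energy about 9 kcal/mol lower than B3LYP-D3(BJ)/def2-SVP does, which would make it about -20 kcal/mol for this step.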